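You asked: what exactly is "the barrier" of this step, when one saddle point can carry several different numbers?

Look at the drawing: `COC/[C:1](C)=[S+:5]/[O-:4].FC(F)(F)[C:8]#[CH:9]>>COC[C@:1]1(C)[S:5][O:4][C:8](C(F)(F)F)=[CH:9]1`. C1 bears a methyl group and a methoxymethyl group and is doubly bonded to S5, which carries O4 with its negative charge. On the other molecule, C8 bears the trifluoromethyl group and C9 is the terminal carbon with its hydrogen. Two bonds form, C1-C9 and O4-C8, and they close a ring of five atoms: C1, S5, O4, C8 and C9. C1-S5 drops to a single bond, and C9-C8 drops to a double bond.

The step drawn here, read from left to right, is a 1,3-dipolar cycloaddition of a sulfine (a thiocarbonyl oxide) to an alkyne.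

The forecaster reasoned that the barrier would depend on an alkyne being a somewhat less reactive partner than an alkene and on the sulfine being a moderately stabilized dipole. The forecaster reasoned that two new single bonds would replace the pi bond of the alkyne and the carbon-sulfur pi bond. The forecaster expected the step to run downhill. It thought that the weak sulfur-oxygen bond left in the product and the lost delocalization of the dipole would temper that.

For the energies, keep one convention in mind: the level is ωB97M-V/def2-TZVP//B3LYP-D3(BJ)/def2-SVP in the gas phase and the energies are given in electronic energy, unless something else is named; a barrier is counted from the separated molecules. The starting point is bare electronic energy, and there the calculation finds a 21.8 kcal/mol barrier in electronic energy above the separated molecules at ωB97M-V/def2-TZVP//B3LYP-D3(BJ)/def2-SVP in the gas phase. The blind forecast of 19.0 kcal/mol for the barrier in electronic energy above the separated molecules at ωB97M-V/def2-TZVP//B3LYP-D3(BJ)/def2-SVP in the gas phase came out 2.8 kcal/mol too low.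

With zero-point energy included, the same saddle point shows a 22.6 kcal/mol barrier in electronic energy with zero-point energy above the separated molecules at ωB97M-V/def2-TZVP//B3LYP-D3(BJ)/def2-SVP in the gas phase. The enthalpy of activation is the difference in enthalpy between the saddle point and the reactants, which means the electronic difference plus the zero-point and thermal energies and the pressure-volume work. Next on the ladder comes a 22.0 kcal/mol barrier in enthalpy above the separated molecules at ωB97M-V/def2-TZVP//B3LYP-D3(BJ)/def2-SVP in the gas phase.

Free energy comes after that, with a 35.4 kcal/mol barrier in free energy (harmonic, 1 atm) above the separated molecules at ωB97M-V/def2-TZVP//B3LYP-D3(BJ)/def2-SVP in the gas phase. Going from electronic energy to free energy (harmonic, 1 atm) at B3LYP-D3(BJ)/def2-SVP in the gas phase raises the barrier, counted from the separated molecules, by 13.6 kcal/mol. Treating the low modes after Grimme gives a 36.1 kcal/mol barrier in free energy (low modes after Grimme, 1 atm) above the separated molecules at ωB97M-V/def2-TZVP//B3LYP-D3(BJ)/def2-SVP in the gas phase. The standard state is the remaining choice. Harmonic modes there give a 33.5 kcal/mol barrier in free energy (harmonic, 1 M) above the separated molecules at ωB97M-V/def2-TZVP//B3LYP-D3(BJ)/def2-SVP in the gas phase. Low modes after Grimme give a 34.2 kcal/mol barrier in free energy (low modes after Grimme, 1 M) above the separated molecules at ωB97M-V/def2-TZVP//B3LYP-D3(BJ)/def2-SVP in the gas phase.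

Where does the step lead? The path shows a reaction energy of -50.9 kcal/mol in electronic energy between the minima at the two ends of the path at ωB97M-V/def2-TZVP//B3LYP-D3(BJ)/def2-SVP in the gas phase. The geometry level shows a reaction energy of -59.2 kcal/mol in electronic energy between the minima at the two ends of the path at B3LYP-D3(BJ)/def2-SVP in the gas phase. The step carries a reaction energy of -54.1 kcal/mol in electronic energy between the separate, relaxed molecules of the two sides at ωB97M-V/def2-TZVP//B3LYP-D3(BJ)/def2-SVP in the gas phase. The blind forecast of -38.0 kcal/mol for the reaction energy in electronic energy between the separate, relaxed molecules of the two sides at ωB97M-V/def2-TZVP//B3LYP-D3(BJ)/def2-SVP in the gas phase came out 16.1 kcal/mol too high.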